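`C/[CH:7]=[CH:1]/[CH:9]=[CH2:3].O=[N+]([O-])[C:4]#[C:6]C(F)(F)F>>C[C@@H:7]1[CH:1]=[CH:9][CH2:3][C:4]([N+](=O)[O-])=[C:6]1C(F)(F)F`

`Br/[CH:7]=[CH:1]/[CH:9]=[CH2:3].O=[N+]([O-])[C:4]#[C:6]C(F)(F)F>>O=[N+]([O-])[C:4]1=[C:6](C(F)(F)F)[C@H:7](Br)[CH:1]=[CH:9][CH2:3]1`

As drawn, from left to right, either reaction is a Diels-Alder reaction with an alkyne as the dienophile.

The methyl member and the bromo member share one alkyne: C4-C6 is the triple bond, with a nitro group on C4 and a trifluoromethyl group on C6. Each brings this alkyne together with an open-chain diene, its four carbons running C7, C1, C9, C3, with double bonds C1-C7 and C3-C9 and a single bond C9-C1 between them. C3 is the bare methylene end in both. Two bonds form, the same two in both members: C3-C4 at one end of the diene and C7-C6 at the other. No bond breaks outright. Inside the old diene, C9-C1 rises to a double bond, C3-C9 drops to a single bond and C1-C7 drops to a single bond. C4-C6 goes from a triple bond to a double bond. The one group that differs stands on C7: a methyl group in the methyl member, a bromine atom in the bromo member. That puts it directly on a reacting atom, the diene carbon that takes the new bond to C6. Each product is a six-membered carbon ring with two double bonds, C9-C1 and C4-C6, set apart by C3, now a ring methylene, on one side and by C7 on the other. C7 is now a stereocentre holding one hydrogen and the methyl group or the bromine atom, next to the carbon with the trifluoromethyl group.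

The barriers are given at B3LYP-D3(BJ)/def2-SVP, in the gas phase, all of them; the geometries come from B3LYP-D3(BJ)/def2-SVP for both kinds of energy, the harmonic frequencies from the same level; which barrier is the lower is said only for gaps over 1.0 kcal/mol; either member's barrier starts from the separated molecules; a free energy here means 298.15 K and an ideal gas at 1 atm for every molecule; two freely moving molecules have become one body at the saddle point, which trades translation and rotation for vibration, and the free energy counts this trade where the electronic energy does not. In electronic energy the barrier is 2.7 kcal/mol for the methyl member and 5.7 kcal/mol for the bromo member; the gap is 3.0 kcal/mol, and the lower barrier is the methyl member's. For the methyl member the barrier in free energy is 18.1 kcal/mol, for the bromo member it is 20.5 kcal/mol; the gap is 2.4 kcal/mol, and the lower barrier is the methyl member's. With the change of the kind of energy the methyl member's barrier moves by +15.4 kcal/mol and the bromo member's by +14.8 kcal/mol; taken as the bromo member's barrier less the methyl member's, the gap is +3.0 kcal/mol in electronic energy and +2.4 kcal/mol in free energy, a move of 0.6 kcal/mol. With 215 pairs of 239 reactions of this class counted, the sizes of the moves have these medians: 12.5 kcal/mol for a barrier, 0.4 kcal/mol for a gap; for eight of ten gaps the move is 0.7 kcal/mol or less; 138 of the pairs have a gap that is called in electronic energy: in free energy the order is kept in 126 of these, turned round in none and too close to call in 12; this pair is among those counted. Should a further pair of this class come up, the estimate of the gap in free energy is the gap in electronic energy, to within 0.7 kcal/mol in eight cases of ten; a barrier by itself moves by 12.5 kcal/mol in the median, at least twice as far as a gap (0.4 kcal/mol); the 0.7 kcal/mol comes from the spread of the gaps' moves and says nothing of the error of the harmonic treatment. For this pair the gap's move is 0.6 kcal/mol: within the 0.7 kcal/mol that covers eight cases of ten; the order of the two holds, with the methyl member the lower in electronic energy as in free energy.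

How often such an estimate holds was counted on some computed cases of the class; for further cases it may hold less often.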